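At the reactant end of the path two molecules lie side by side with every bond still as drawn. One is the azide `N#CC[N:4]=[N+:1]=[N-:6]`, a chain of three nitrogen atoms in which N4 carries the cyanomethyl group, N1 holds the formal positive charge and N6, at the open end, the formal negative one. The other is the alkyne `CS[C:2]#[CH:9]`, whose triple bond joins C2, bearing the methylthio group, to C9, bearing a hydrogen atom. The product `CS[c:2]1[n:6][n:1][n:4](CC#N)[cH:9]1` is a ring of five atoms, three nitrogen and two carbon.

Reading reactants against product gives the list of changes. N4-C9 forms between the substituted nitrogen and the unsubstituted alkyne carbon. N6-C2 forms between the open end of the azide and the sulfur-bearing carbon. Within the partners, the bonds N1-N6 and C9-C2 remain in place and become members of the ring. The drawn structures leave several things open. How high is the barrier? Where on the way does the transition state lie? Do the two new bonds change together or one after the other? Does the path pass through any resting point between the partners and the ring?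

Two conventions are needed to follow the path. For the bonds, bond orders are Wiberg bond orders in the IAO basis. For the energies, barriers are counted from the complex of the two partners; unless something else is named they are given in electronic energy, in the gas phase, at B3LYP-D3(BJ)/def2-SVP.

The place to look at the start is the pair of gaps that the ring closure has to bridge, from N4 to C9 and from N6 to C2. In the calculation, 3% into the stretch of the path in which the bonds change, the electronic energy at B3LYP-D3(BJ)/def2-SVP in the gas phase stands at 11.7 kcal/mol above the complex of the two partners; N4-C9 is 2.43 Å long (bond order 0.09), N6-C2 is 2.58 Å long (0.06).

The next thing to ask for is the top of the profile. The computed path shows a 17.1 kcal/mol barrier in electronic energy above the complex of the two partners at B3LYP-D3(BJ)/def2-SVP in the gas phase, and a single-point evaluation on the same geometries yields a 21.1 kcal/mol barrier in electronic energy above the complex of the two partners at ωB97M-V/def2-TZVP//B3LYP-D3(BJ)/def2-SVP in the gas phase. As to its location, the transition state comes at 29% of the stretch of the path in which the bonds change; judged by how far the bond changes have come, the transition state is early. On the question of the two new bonds at that geometry, at the transition state, N4-C9 and N6-C2 are about equally far along.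

Beyond the saddle point the same two contacts remain the quantities to watch, now with attention to the bond orders as well as the distances. According to the calculation, 49% into the stretch of the path in which the bonds change, the electronic energy at B3LYP-D3(BJ)/def2-SVP in the gas phase stands at 10.5 kcal/mol above the complex of the two partners; N4-C9 is 1.92 Å long (bond order 0.58), N6-C2 is 2.04 Å long (0.54).

Each bond also has its own marker of progress. For the bond to the hydrogen-bearing carbon, N4-C9 reaches half of its change at 51% of the stretch of the path in which the bonds change. For the bond to the sulfur-bearing carbon, N6-C2 reaches half of its change at 57% of that stretch.

What remains is the question of a resting point on the way to the ring, and here the path runs in one stage.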